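Two bonds have to break in `COC(=O)O[C:7]1=[CH:5][C@@H:4](C)[N:9]=[N:3][CH2:8]1>>COC(=O)O[C:7](/[CH:5]=[CH:4]\C)=[CH2:8].[N:9]#[N:3]`: C4-N9 and C8-N3. The reactant as drawn is a six-membered ring. C7 carries the carbonate group, and C4 carries the methyl group. No new bond between separate atoms is drawn on the product side; the remaining changes are changes of order. C4-C5 rises to a double bond, C7-C8 rises to a double bond, and C5-C7 drops to a single bond. N3-N9 goes from the double bond drawn in the ring to the triple bond of the departing dinitrogen.

As drawn, from left to right, this step is a retro-Diels-Alder loss of dinitrogen from a 3,6-dihydropyridazine to a diene.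

How high is the saddle point between these two ends? And how much does that figure depend on what is counted in it? Energies are given in electronic energy at ωB97M-V/def2-TZVP//B3LYP-D3(BJ)/def2-SVP in the gas phase, unless something else is named, and a barrier is counted from the reactant at its lowest located minimum. For this saddle point the calculation gives a barrier of 17.1 kcal/mol in electronic energy above the reactant at its lowest located minimum at ωB97M-V/def2-TZVP//B3LYP-D3(BJ)/def2-SVP in the gas phase.

Zero-point energy is the vibrational energy that a molecule keeps even in its lowest quantum state. With this term included, the step has a barrier of 15.2 kcal/mol in electronic energy with zero-point energy above the reactant at its lowest located minimum at ωB97M-V/def2-TZVP//B3LYP-D3(BJ)/def2-SVP in the gas phase. The next kind along brings a barrier of 15.5 kcal/mol in enthalpy above the reactant at its lowest located minimum at ωB97M-V/def2-TZVP//B3LYP-D3(BJ)/def2-SVP in the gas phase. Then comes a barrier of 14.9 kcal/mol in free energy (harmonic, 1 atm) above the reactant at its lowest located minimum at ωB97M-V/def2-TZVP//B3LYP-D3(BJ)/def2-SVP in the gas phase. What does the treatment of the low modes do to this figure? The step now has a barrier of 15.0 kcal/mol in free energy (low modes after Grimme, 1 atm) above the reactant at its lowest located minimum at ωB97M-V/def2-TZVP//B3LYP-D3(BJ)/def2-SVP in the gas phase. The standard state is the remaining choice, and with it the step has a barrier of 14.9 kcal/mol in free energy (harmonic, 1 M) above the reactant at its lowest located minimum at ωB97M-V/def2-TZVP//B3LYP-D3(BJ)/def2-SVP in the gas phase. The other treatment of the low modes gives, for the same state, a barrier of 15.0 kcal/mol in free energy (low modes after Grimme, 1 M) above the reactant at its lowest located minimum at ωB97M-V/def2-TZVP//B3LYP-D3(BJ)/def2-SVP in the gas phase. As a shift, going from electronic energy to free energy (harmonic, 1 M) at B3LYP-D3(BJ)/def2-SVP in the gas phase lowers the barrier, counted from the reactant at its lowest located minimum, by 2.2 kcal/mol.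

The geometries can also stay as they are while the method of the energy changes. With the saddle point and the minima on both sides kept as optimised at B3LYP-D3(BJ)/def2-SVP, the barrier in electronic energy above the reactant at its lowest located minimum in the gas phase comes to 13.3 kcal/mol at B3LYP-D3(BJ)/def2-SVP, 16.1 kcal/mol at M06-2X/def2-TZVP, 19.4 kcal/mol at ωB97X-D/def2-SVP, 17.6 kcal/mol at ωB97X-D/def2-TZVP and 17.1 kcal/mol at ωB97M-V/def2-TZVP. Taken one at a time, in electronic energy in the gas phase, the change from B3LYP-D3(BJ)/def2-SVP to M06-2X/def2-TZVP//B3LYP-D3(BJ)/def2-SVP raises the barrier, counted from the reactant at its lowest located minimum, by 2.8 kcal/mol. For one of the remaining two, in electronic energy in the gas phase, the change from B3LYP-D3(BJ)/def2-SVP to ωB97X-D/def2-SVP//B3LYP-D3(BJ)/def2-SVP raises the barrier, counted from the reactant at its lowest located minimum, by 6.1 kcal/mol. For the other, in electronic energy in the gas phase, the change from B3LYP-D3(BJ)/def2-SVP to ωB97X-D/def2-TZVP//B3LYP-D3(BJ)/def2-SVP raises the barrier, counted from the reactant at its lowest located minimum, by 4.3 kcal/mol.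

Two solvents remain, each in two continuum descriptions. With the first solvent, going from the gas phase to a conductor-like polarizable continuum model of toluene at B3LYP-D3(BJ)/def2-SVP, in electronic energy, moves the barrier, counted from the reactant at its lowest located minimum, by 0.8 kcal/mol, which counts as about the same, while going from the gas phase to the SMD (solvation model based on density) continuum model of toluene at B3LYP-D3(BJ)/def2-SVP, in electronic energy, raises the barrier, counted from the reactant at its lowest located minimum, by 1.2 kcal/mol. With the second, going from the gas phase to a conductor-like polarizable continuum model of acetonitrile at B3LYP-D3(BJ)/def2-SVP, in electronic energy, raises the barrier, counted from the reactant at its lowest located minimum, by 1.4 kcal/mol, while going from the gas phase to the SMD (solvation model based on density) continuum model of acetonitrile at B3LYP-D3(BJ)/def2-SVP, in electronic energy, raises the barrier, counted from the reactant at its lowest located minimum, by 2.1 kcal/mol.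

The step ends at the diene `C=C(/C=C\C)OC(=O)OC` and dinitrogen, `N#N`. Two figures describe that end: a reaction energy of -31.4 kcal/mol in electronic energy between the minima at the two ends of the path at B3LYP-D3(BJ)/def2-SVP in the gas phase and a reaction energy of -34.9 kcal/mol in electronic energy between the minima at the two ends of the path at ωB97M-V/def2-TZVP//B3LYP-D3(BJ)/def2-SVP in the gas phase.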